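`N#Cc1ccc([C:8]2([C:9](=[O:3])[N-:4][Br:5])CCC2)cc1`

C8-N4 has to form, and C8-C9 and N4-Br5 have to break, in the reaction `N#Cc1ccc([C:8]2([C:9](=[O:3])[N-:4][Br:5])CCC2)cc1>>N#Cc1ccc([C:8]2([N:4]=[C:9]=[O:3])CCC2)cc1.[Br-:5]`. As drawn, from left to right, this step is a Hofmann rearrangement of an N-haloamide anion to an isocyanate and a halide ion.

Look at the reactant, `N#Cc1ccc([C:8]2([C:9](=[O:3])[N-:4][Br:5])CCC2)cc1`. C8 is a carbon of a four-membered ring, the other three ring atoms being methylene carbons. C8 carries two further groups: a benzene ring with a cyano group in the para position, and the carbonyl carbon C9. C9 holds O3 by a double bond and N4 by a single bond. N4 bears the negative charge and the bromine Br5.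

Now the right-hand side. In `N#Cc1ccc([C:8]2([N:4]=[C:9]=[O:3])CCC2)cc1` the four-membered ring and the benzene ring still stand on C8, and the cyano group is untouched. C8 now holds N4, and C9 is bonded only to N4 and O3. C9-N4 rises to a double bond. The bromine ends up as `[Br-:5]`, and the negative charge goes with it. So C8 trades C9 for N4 as its neighbour, and N4 gives up Br5. For anyone planning around this step, the whole change sits in the small stretch of atoms C8, C9, N4 and Br5.

Open for now are where the transition state lies and whether these three bonds change together or one after the other.

Now for the path: here the level is B3LYP-D3(BJ)/ma-def2-SVP (with p functions on hydrogen) in a conductor-like polarizable continuum model of water, energies are told in electronic energy and a barrier is measured from the minimum at the reactant end of the path, save where something else is named; the geometries were optimised in that medium too. The bond orders are of Wiberg's kind, in the IAO basis.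

C8 is the atom to keep an eye on, bonded to C9 on the left and to N4 on the right. Look at its two contacts, and at N4-Br5, on the climb. 27% of the way along the stretch of the path in which the bonds change, the electronic energy at B3LYP-D3(BJ)/ma-def2-SVP (with p functions on hydrogen) in a conductor-like polarizable continuum model of water lies 13.2 kcal/mol above the minimum at the reactant end of the path; C8-N4 measures 2.26 Å (bond order 0.14), C8-C9 measures 1.74 Å (0.62), N4-Br5 measures 2.42 Å (0.51).

How high is the top of the pass? The calculation gives a barrier of 14.4 kcal/mol in electronic energy above the minimum at the reactant end of the path at B3LYP-D3(BJ)/ma-def2-SVP (with p functions on hydrogen) in a conductor-like polarizable continuum model of water. Beside it stands a barrier of 19.9 kcal/mol in electronic energy above the minimum at the reactant end of the path at ωB97M-V/def2-TZVP//B3LYP-D3(BJ)/ma-def2-SVP (with p functions on hydrogen) in a conductor-like polarizable continuum model of water.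

Where does the transition state lie? 34% of the stretch of the path in which the bonds change lies before the transition state. Early or late is judged here by the bond orders: on average the three forming and breaking bonds have come 42% of their way at the transition state (early under 40%, late over 60%), which makes it central; the place on the way, in per cent of the stretch, is a second measure.

Which of the three bonds has come furthest at the transition state? N4-Br5 is further along than C8-C9 at the transition state, and C8-C9 is further along than C8-N4 at the transition state.

Beyond the transition state, look again at C8-N4, the bond to form, and at N4-Br5, a bond to break. 51% of the way along the stretch of the path in which the bonds change, the electronic energy at B3LYP-D3(BJ)/ma-def2-SVP (with p functions on hydrogen) in a conductor-like polarizable continuum model of water lies 7.5 kcal/mol above the minimum at the reactant end of the path; C8-N4 measures 2.06 Å (bond order 0.40), C8-C9 measures 2.03 Å (0.23), N4-Br5 measures 2.71 Å (0.08). At 51% of that stretch the path is not yet at its end: the energy there lies 49.6 kcal/mol above the minimum at the product end of the path. The step comes out with a reaction energy that comes to -42.1 kcal/mol in electronic energy between the minima at the two ends of the path at B3LYP-D3(BJ)/ma-def2-SVP (with p functions on hydrogen) in a conductor-like polarizable continuum model of water.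

Do the bonds change together or one after the other? Along the path N4-Br5 changes before C8-N4, and along the path C8-C9 changes before C8-N4. The path has a single stage.

Where on the path does each bond reach its midpoint? N4-Br5 is half changed at 29% of the stretch of the path in which the bonds change; C8-C9 is half changed at 36% of that stretch; C8-N4 is half changed at 59% of that stretch.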